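`Oc1n[cH:1][cH:6][nH:2]1`

Let us start with the bonds, class. C1-H6 forms and C6-H6 breaks, so H6 passes from C6 to the carbon next to it. You can read the rest off the drawn structures. The reactant `Oc1n[cH:1][cH:6][nH:2]1` is a five-membered ring with a hydroxyl group on the carbon between its two nitrogens. In the product `OC1=N[CH2:1][C-:6]=[NH+:2]1`, C1 carries two hydrogens, C6 carries none and is drawn with a negative formal charge, and N2 is drawn with a positive one. C1-C6 drops to a single bond, and C6-N2 rises to a double bond.

What does the saddle point look like? C1, C6 and H6 form a three-membered ring there, and the C6-N2 bond lies outside it.

Now you need an energy, and an energy needs a convention. Here it is: energies are given in electronic energy at B3LYP-D3(BJ)/def2-SVP in the gas phase, unless something else is named, and a barrier is counted from the minimum at the reactant end of the path. The saddle point and the minima on both sides were optimised at B3LYP-D3(BJ)/def2-SVP.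

How high is the climb at the geometry's own level? The calculation finds a 61.5 kcal/mol barrier in electronic energy above the minimum at the reactant end of the path at B3LYP-D3(BJ)/def2-SVP in the gas phase. And where does the path end? The same treatment yields a reaction energy in electronic energy between the minima at the two ends of the path at B3LYP-D3(BJ)/def2-SVP in the gas phase that comes to 47.1 kcal/mol.

What remains open is what other levels say about these same structures. Take away the dispersion term, and you get a 61.5 kcal/mol barrier in electronic energy above the minimum at the reactant end of the path at B3LYP/def2-SVP//B3LYP-D3(BJ)/def2-SVP in the gas phase. As for the term itself, at B3LYP-D3(BJ)/def2-SVP, in electronic energy, the D3(BJ) dispersion term moves the barrier, counted from the minimum at the reactant end of the path, by 0.0 kcal/mol, which counts as about the same. For the product end, this single point has a reaction energy in electronic energy between the minima at the two ends of the path at B3LYP/def2-SVP//B3LYP-D3(BJ)/def2-SVP in the gas phase that comes to 47.2 kcal/mol.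

What about the third level? There the computed value is a 59.9 kcal/mol barrier in electronic energy above the minimum at the reactant end of the path at M06-2X/def2-TZVP//B3LYP-D3(BJ)/def2-SVP in the gas phase. Beside it stands a reaction energy in electronic energy between the minima at the two ends of the path at M06-2X/def2-TZVP//B3LYP-D3(BJ)/def2-SVP in the gas phase that comes to 46.1 kcal/mol. Which way is the shift in the barrier, and by how much? In the calculation, going from B3LYP-D3(BJ)/def2-SVP to M06-2X/def2-TZVP//B3LYP-D3(BJ)/def2-SVP, in electronic energy in the gas phase, lowers the barrier, counted from the minimum at the reactant end of the path, by 1.6 kcal/mol.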